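`CC1(C)C[C:6](=[O:4])c2ccc(-c3cccc(C#N)c3)cc21.[RuH2:5]<-1<-2(<-[P](C(C)C)(C(C)C)CC[NH:1]2CC[P]1(C(C)C)C(C)C)<-[C-]#[O+]`

Hydride H5 and a second hydride sit on Ru5, whose amine N1 carries H1, and the partner is an indanone with O4 on its carbonyl carbon C6, a cyanophenyl group on the aryl ring and a gem-dimethyl carbon in the ketone ring: `CC1(C)C[C:6](=[O:4])c2ccc(-c3cccc(C#N)c3)cc21.[RuH2:5]<-1<-2(<-[P](C(C)C)(C(C)C)CC[NH:1]2CC[P]1(C(C)C)C(C)C)<-[C-]#[O+]>>CC1(C)C[C@@H:6]([O-:4])c2ccc(-c3cccc(C#N)c3)cc21.[RuH+:5]<-1<-2(<-[C-]#[O+])<-[P](C(C)C)(C(C)C)CC[NH:1]2CC[P]1(C(C)C)C(C)C`. In the starting complex Ru5 carries carbon monoxide and an amine pincer with two diisopropylphosphino arms. The step is the shift of a hydride from a pincer complex of ruthenium to a carbonyl group, as far as the ion pair. At the start the two molecules make up a single complex. Both geometries and energies were computed with OrbMol v2, a neural network potential. By the drawing, C6-H5 forms while Ru5-H5 breaks. The remaining steps of the cycle were not calculated. H1 stays on N1, and at the end it holds O4 in an ion pair, and its own move was not followed.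

The forecaster had the drawing, the kind of step, the method and a note on the starting form, but no number. The forecaster judged that the hydrides, set opposite one another on the metal, weakened each other's bonds and left H5 strongly hydridic from the outset. It reasoned that the phosphine arms and the amine donor kept the metal willing to release H5, even with carbon monoxide drawing some density away. It judged the ketone a fairly good acceptor, with the cyanophenyl group spreading charge a little and the remote gem-dimethyl group adding only slight crowding. It expected the hydrogen bond from N1-H1 to O4 to strengthen as charge built on oxygen, and it reasoned that this outer-sphere alignment, needing no vacant site, promised a low barrier. The forecaster reasoned that charge separation in the gas phase was costly, but that the tight ion pair recovered most of that cost, while the remaining hydride stabilised the new vacant site on the metal. It weighed the lost carbonyl pi bond against the new C6-H5 bond and predicted a slightly uphill step. It concluded that a product lying only modestly above the start placed the saddle point somewhat late.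

OrbMol v2 was fitted to ωB97M-V/def2-TZVPD; a small network trained at this level on like steps corrected the electronic energies. The electronic energies contain no zero-point energy, and a hydrogen moves in this step. Barriers count from the starting form, as gas-phase electronic energy. The step crosses a 12.0 kcal/mol barrier. Just one starting arrangement and conformer of the partners was followed. For the barrier the guess came to 9.0 kcal/mol, 3.0 kcal/mol too low. The step ends 8.8 kcal/mol above its start. On end minus start the forecaster said 4.0 kcal/mol, which is 4.8 kcal/mol too low. The ion pair faces a return barrier of 3.2 kcal/mol. C6-H5 is 1.56 Å in the transition structure. The guess for C6-H5 at the saddle, 1.55 Å, proved 0.01 Å too short. Ru5-H5 is 1.82 Å at the transition state. The guess for Ru5-H5 at the saddle point, 1.87 Å, ended up 0.05 Å too long. At the transition state O4···H1 measures 1.82 Å, and the angle N1-H1-O4 is 152° in the transition state. N1-H1 is 1.03 Å in the transition state, and O4-C6 comes to 1.26 Å at the transition state. The angle Ru5-H5-C6 is 144° in the transition structure, and at the transition state Ru5-N1 is 2.18 Å. At the end H5 still bridges to Ru5, though no bond is drawn. No bond lengths are given for the start and the end, as too few were checked.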